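`O=[c:5]1[nH][cH:1][cH:7][nH:2]1`

Both reactants are five-membered rings in which a carbonyl carbon, C5, stands between two ring nitrogens: `O=[c:5]1[nH][cH:1][cH:7][nH:2]1` in the hydrogen member and `O=[c:5]1[nH:2][cH:7][c:1](O)[nH]1` in the hydroxy member. N2 is bonded to C5 and C7, the other nitrogen to C5 and C1, and C1 and C7 are bonded to each other. Each nitrogen carries a hydrogen. The two members differ only in what sits on C1: a hydrogen in one, a hydroxy group in the other. The step, written for the hydrogen member, is `O=[c:5]1[nH][cH:1][cH:7][nH:2]1>>[H]/[N:2]=[CH:7]/[CH:1]1N[C:5]1=O`. C5-C1 forms and N2-C5 breaks, so the five-membered ring gives way to a three-membered ring of C1, C5 and the nitrogen between them. N2-C7 rises to a double bond and C7-C1 drops to a single bond, which leaves an imine group on C1. At the transition state, the reacting atoms C1, C5, N2 and C7 form a ring of four atoms. C1 gains a bond, so the change sits directly on a reacting atom.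

The forecaster pictured the ring carbon-carbon double bond pushing its electrons toward C5. It reasoned that C1 would be the nucleophilic end of an enamine-like fragment. The forecaster argued that a hydroxy group on C1 would place electron density on C7 and would leave C1 the less nucleophilic end. That should work against the new bond to C5. The forecaster also thought that the conjugation of the hydroxy group in the reactant would be lost on the way to the transition state. The forecaster concluded that the hydroxy member would face the higher barrier, and it guessed a size for the gap as well.

Unless something else is named, an energy here is an electronic energy at ωB97M-V/def2-TZVP on geometries from B3LYP-D3(BJ)/def2-SVP in the gas phase, and a barrier is counted from the minimum at the reactant end of the path. The blind forecast that the hydrogen member would have the lower barrier holds: the barrier in electronic energy above the minimum at the reactant end of the path at ωB97M-V/def2-TZVP//B3LYP-D3(BJ)/def2-SVP in the gas phase for the hydroxy member, 86.3 kcal/mol, is higher than that for the hydrogen member, 82.7 kcal/mol. On the size of the difference, the blind forecast of 4.0 kcal/mol for the gap by which the hydrogen member would lie below the other, both barriers taken in electronic energy above the minimum at the reactant end of the path at ωB97M-V/def2-TZVP//B3LYP-D3(BJ)/def2-SVP in the gas phase, came out 0.4 kcal/mol too large, which counts as a hit. In the calculation, the barrier in electronic energy above the minimum at the reactant end of the path at ωB97M-V/def2-TZVP//B3LYP-D3(BJ)/def2-SVP in the gas phase of the hydroxy member lies 3.6 kcal/mol above that of the hydrogen member. A second pair of barriers, from the method that gave the geometries, can stand beside these. The hydrogen member shows an 83.7 kcal/mol barrier in electronic energy above the minimum at the reactant end of the path at B3LYP-D3(BJ)/def2-SVP in the gas phase for the hydrogen member. The hydroxy member shows an 84.8 kcal/mol barrier in electronic energy above the minimum at the reactant end of the path at B3LYP-D3(BJ)/def2-SVP in the gas phase for the hydroxy member.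

For the transition states themselves, by bond order is meant the Wiberg bond order in the IAO basis, by charge the IAO charge, at B3LYP-D3(BJ)/def2-SVP. The group stands on C1. The next bond to ask about is C5-C1, the one that forms at that atom. C5-C1 at the transition state of the hydrogen member, 2.10 Å, and that bond at the transition state of the hydroxy member, 2.12 Å, are about the same. The bond that breaks, N2-C5, joins two atoms that carry the same groups in both members. N2-C5 at the transition state of the hydroxy member, 2.35 Å, is longer than that bond at the transition state of the hydrogen member, 2.31 Å. How these two bonds stand to each other is a question for each member on its own. At the transition state of the hydrogen member, C5-C1 is less advanced than N2-C5. At the transition state of the hydroxy member, C5-C1 is less advanced than N2-C5. Along the path, the transition state is central in both members.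

The step ends at the three-membered ring with its imine group. The reaction energy in electronic energy between the minima at the two ends of the path at ωB97M-V/def2-TZVP//B3LYP-D3(BJ)/def2-SVP in the gas phase for the hydroxy member, 49.9 kcal/mol, is lower than that for the hydrogen member, 54.3 kcal/mol.

Charges remain, taken at the same saddle points, beginning with the atom that carries the group. The charge on C1 at the transition state of the hydrogen member, -0.27 e, is more negative than that at the transition state of the hydroxy member, 0.06 e. At the carbonyl carbon, the charge on C5 at the transition state of the hydroxy member, 0.54 e, is more negative than that at the transition state of the hydrogen member, 0.57 e. At the nitrogen that leaves the ring, the charge on N2 at the transition state of the hydrogen member, -0.57 e, is more negative than that at the transition state of the hydroxy member, -0.52 e. How does the charge on N2 go with the barrier in this pair?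

In this pair the lower barrier in electronic energy above the minimum at the reactant end of the path at ωB97M-V/def2-TZVP//B3LYP-D3(BJ)/def2-SVP in the gas phase goes with the more negative charge on N2 at the transition state.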